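`N/[CH:8]=[N:2]\O[C:3](O)=[CH2:7]`

Bonds to make: C8-C7 and C3-N2; bonds that end up single: C3-C7 and C8-N2, all in `N/[CH:8]=[N:2]\O[C:3](O)=[CH2:7]>>N[CH:8]1[N:2]2O[C:3]2(O)[CH2:7]1`. The bonds that change in this step: a carbon-carbon bond forms, a carbon-nitrogen bond forms, a carbon-carbon double bond becomes a single bond and a carbon-nitrogen double bond becomes a single bond; the members of its class, steps that start from one molecule, drawn from a public data set and recomputed here, share this pattern. For the class it counts which bonds change and which of them share an atom, nothing else in the molecule; no member has more than 9 non-hydrogen atoms.

The reactant is one open chain in which an oxygen links C3 to N2. C3 carries a hydroxyl group next to that oxygen and has its double bond to C7, a methylene end with two hydrogens. N2 has no hydrogen: it holds the linking oxygen and its double bond to C8. C8 carries one hydrogen and an amino group. At the saddle point the reacting atoms form a ring of four atoms. The product has two rings: a four-membered ring of C8, N2, C3 and C7 shares the new C3-N2 bond with a three-membered ring made of C3, N2 and the former linking oxygen. C3 now bears the hydroxyl group and the ring oxygen, with no hydrogen on it. C7 is a ring methylene between C3 and C8. C8 bears the amino group and one hydrogen, and N2 has three ring bonds and no hydrogen.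

Both barriers are electronic energies in the gas phase, counted from the minimum at the reactant end of the path, on geometries from B3LYP-D3(BJ)/def2-SVP. -3.3 kcal/mol: by so much this step's barrier moves from B3LYP-D3(BJ)/def2-SVP, 74.7 kcal/mol, to ωB97M-V/def2-TZVP, 71.4 kcal/mol. Among the 91 steps of its class computed alike the median move is -2.8 kcal/mol; between -6.6 kcal/mol and +1.3 kcal/mol lie eight of ten: this step lies inside that span. A median move of -2.8 kcal/mol is less than the scatter around it: the allowance counts for more than the median; what carries over to a next step computed alike is the barrier at B3LYP-D3(BJ)/def2-SVP plus the class's median, with an allowance of 4.1 kcal/mol, as an estimate of the barrier at ωB97M-V/def2-TZVP: eight of ten or more of the counted steps lay inside. With nothing added this step's barriers at B3LYP-D3(BJ)/def2-SVP and at ωB97M-V/def2-TZVP lie 3.3 kcal/mol apart; the sum with the median, 71.9 kcal/mol, is 0.5 kcal/mol off, within the allowance. The 91 steps counted include this step.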